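`[CH:9]#[N+:7][S-:8].C[C:3]1=[CH:4]CCCC1=O`

Start with what you can read off the drawings. The ring molecule, `C[C:3]1=[CH:4]CCCC1=O`, carries a methyl group on C3, and C3 also stands next to the ketone carbon of the ring. Its double-bond neighbour C4 bears one hydrogen. The other molecule is a chain of three atoms, C9, N7 and S8, with a formal positive charge on N7 and a formal negative charge on S8. What differs between the two reactions? Only the group on C9: hydrogen in `[CH:9]#[N+:7][S-:8]`, difluoromethyl in `FC(F)C#[N+][S-]`.

Now see what has to happen. C9-C3 forms and S8-C4 forms, and a new ring closes onto the old one. C3-C4 drops to a single bond, and C9-N7 drops from the triple bond as drawn to a double bond. Where does the changed group sit? Directly on C9, an atom that takes on a new bond, and its new neighbour C3 is the carbon with the methyl group.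

From the drawings alone, one would expect the following. The forecaster reasoned that S8 would attack C4. It expected the difluoromethyl group to pull electron density out of the chain of C9, N7 and S8, and that should weaken the attack by S8. A difluoromethyl group on C9 should also have to come close to the methyl group on C3, whereas a hydrogen should slip in freely. The forecaster concluded that the hydrogen member would have the lower barrier, and it guessed a figure for the gap.

Barriers are counted from the separated molecules; unless something else is named they are given in electronic energy, in the gas phase, at ωB97M-V/def2-TZVP//B3LYP-D3(BJ)/def2-SVP. On the order of the two members, the blind forecast that the hydrogen member would have the lower barrier does not hold: the barrier in electronic energy above the separated molecules at ωB97M-V/def2-TZVP//B3LYP-D3(BJ)/def2-SVP in the gas phase for the difluoromethyl member, 3.5 kcal/mol, is lower than that for the hydrogen member, 6.2 kcal/mol. The blind forecast of 2.5 kcal/mol for the gap by which the hydrogen member would lie below the other, both barriers taken in electronic energy above the separated molecules at ωB97M-V/def2-TZVP//B3LYP-D3(BJ)/def2-SVP in the gas phase, came out 5.2 kcal/mol too large. In the calculation, then, the barrier in electronic energy above the separated molecules at ωB97M-V/def2-TZVP//B3LYP-D3(BJ)/def2-SVP in the gas phase of the difluoromethyl member lies 2.7 kcal/mol below that of the hydrogen member. And where does each step end? The reaction energy in electronic energy between the separate, relaxed molecules of the two sides at ωB97M-V/def2-TZVP//B3LYP-D3(BJ)/def2-SVP in the gas phase for the difluoromethyl member, -54.2 kcal/mol, is lower than that for the hydrogen member, -47.4 kcal/mol.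

Now look inside the two transition states. Bond orders are Wiberg bond orders in the IAO basis and charges are IAO charges, at B3LYP-D3(BJ)/def2-SVP. How far along is each? The transition state is early in both members. The group stands on C9. The bond to ask about is C9-C3, and then S8-C4. At the transition state of the hydrogen member, S8-C4 and C9-C3 are about equally far along. Across the pair, the two members are about the same in the share of its change in bond order that C9-C3 has made, the share of its change in bond order that S8-C4 has made, the charge on C3 and the charge on C4, all at the transition state.

What charge does C9 carry, the atom with the changed group on it? The charge on C9 at the transition state of the difluoromethyl member, 0.07 e, is more positive than that at the transition state of the hydrogen member, -0.03 e. Move along the chain to S8. The charge on S8 at the transition state of the hydrogen member, 0.02 e, is more negative than that at the transition state of the difluoromethyl member, 0.08 e. Does the charge on S8 go along with the barrier in this pair?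

In this pair the lower barrier in electronic energy above the separated molecules at ωB97M-V/def2-TZVP//B3LYP-D3(BJ)/def2-SVP in the gas phase goes with the more positive charge on S8 at the transition state.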